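Question: what does "the barrier" mean for the ring closure `COc1ccc([C:8]#[N+:3][CH2-:9])cc1.O=C[CH:1]=[CH2:7]>>COc1ccc([C:8]2=[N:3][CH2:9][C@H:1](C=O)[CH2:7]2)cc1`, and how does its value depend on the kind of energy and on the starting point of the count?

Start from the structures as drawn. In `COc1ccc([C:8]#[N+:3][CH2-:9])cc1` the carbon C8 carries the methoxy-substituted aryl ring and is drawn with a triple bond to the positively charged N3, which is joined to the negatively charged methylene carbon C9. In `O=C[CH:1]=[CH2:7]` the alkene carbon C1 bears the aldehyde group, and C7 is the unsubstituted methylene end. C8-C7 forms and C9-C1 forms in the same step, so a ring closes. The product `COc1ccc(C2=NC[C@H](C=O)C2)cc1` holds a five-membered ring. In the transition state, the aldehyde carbonyl group is s-trans to the reacting C1-C7 double bond.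

The forecaster reasoned that the methoxy group should push electron density into the ylide, and that the aldehyde should make the alkene ready to accept it. From this orbital pairing it expected a transition state lying above the separated molecules. For the reaction energy, the forecaster argued that two new sigma bonds and the quenching of the charge separation should more than repay the lost pi bonds.

A convention is needed now: unless something else is named, an energy here is an electronic energy at ωB97M-V/def2-TZVP on geometries from B3LYP-D3(BJ)/def2-SVP in the gas phase, and a barrier is counted from the separated molecules. With it, the calculation finds a -1.3 kcal/mol barrier in electronic energy above the separated molecules at ωB97M-V/def2-TZVP//B3LYP-D3(BJ)/def2-SVP in the gas phase. On the height of the saddle point, the blind forecast of 6.0 kcal/mol for the barrier in electronic energy above the separated molecules at ωB97M-V/def2-TZVP//B3LYP-D3(BJ)/def2-SVP in the gas phase was 7.3 kcal/mol too high. The step as a whole has a reaction energy in electronic energy between the separate, relaxed molecules of the two sides at ωB97M-V/def2-TZVP//B3LYP-D3(BJ)/def2-SVP in the gas phase that comes to -76.4 kcal/mol. The blind forecast of -60.0 kcal/mol for the reaction energy in electronic energy between the separate, relaxed molecules of the two sides at ωB97M-V/def2-TZVP//B3LYP-D3(BJ)/def2-SVP in the gas phase was 16.4 kcal/mol too high.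

Now change the kind of energy. Zero-point energy is the vibrational energy that a molecule keeps even in its lowest vibrational state. Including it leads to a -0.2 kcal/mol barrier in electronic energy with zero-point energy above the separated molecules at ωB97M-V/def2-TZVP//B3LYP-D3(BJ)/def2-SVP in the gas phase. The enthalpy version is a -0.6 kcal/mol barrier in enthalpy above the separated molecules at ωB97M-V/def2-TZVP//B3LYP-D3(BJ)/def2-SVP in the gas phase. Next comes an 11.6 kcal/mol barrier in free energy (harmonic, 1 atm) above the separated molecules at ωB97M-V/def2-TZVP//B3LYP-D3(BJ)/def2-SVP in the gas phase. With the other treatment of the low modes the same saddle point has a 12.6 kcal/mol barrier in free energy (low modes after Grimme, 1 atm) above the separated molecules at ωB97M-V/def2-TZVP//B3LYP-D3(BJ)/def2-SVP in the gas phase. Changing the standard state of the harmonic value yields a 9.7 kcal/mol barrier in free energy (harmonic, 1 M) above the separated molecules at ωB97M-V/def2-TZVP//B3LYP-D3(BJ)/def2-SVP in the gas phase.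

Finally, change the starting point of the count. The two partners form a complex on the way to the saddle point, and from it the optimised structures show a 2.9 kcal/mol barrier in electronic energy above the complex of the two partners at ωB97M-V/def2-TZVP//B3LYP-D3(BJ)/def2-SVP in the gas phase. From the same zero, the free energy version is a 5.2 kcal/mol barrier in free energy (harmonic, 1 M) above the complex of the two partners at ωB97M-V/def2-TZVP//B3LYP-D3(BJ)/def2-SVP in the gas phase.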